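`C[C:2](=[O:6])[C-:4](C)[N+:8]#[C:1]C(F)F`

The bond that has to be made is C1-O6, and none has to be broken outright: the step as drawn is `C[C:2](=[O:6])[C-:4](C)[N+:8]#[C:1]C(F)F>>C[c:2]1[o:6][c:1](C(F)F)[n:8][c:4]1C`. C1 carries the difluoromethyl group, C2 and C4 carry a methyl group each, the formal negative charge stands on C4 and the formal positive charge on N8. As drawn, from left to right, this step is a ring closure of a C-acyl nitrile ylide to an oxazole. C2-O6 drops to a single bond and C4-C2 rises to a double bond. C1-N8, drawn triple in the reactant, is a ring bond in the product. The product holds a five-membered ring.

How high is the saddle point between these two structures? How far does that figure move with the kind of energy quoted, and how far with the level of theory? To fix the terms, here the level is ωB97M-V/def2-TZVP//B3LYP-D3(BJ)/def2-SVP in the gas phase, energies are told in electronic energy and a barrier is measured from the reactant at its lowest located minimum, save where something else is named. The calculation gives a 4.7 kcal/mol barrier at ωB97M-V/def2-TZVP//B3LYP-D3(BJ)/def2-SVP in the gas phase, in electronic energy, above the reactant at its lowest located minimum.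

Zero-point energy is the next term to bring in, and with it the step shows a 4.4 kcal/mol barrier at ωB97M-V/def2-TZVP//B3LYP-D3(BJ)/def2-SVP in the gas phase, in electronic energy with zero-point energy, above the reactant at its lowest located minimum. Enthalpy comes next, with a 4.0 kcal/mol barrier at ωB97M-V/def2-TZVP//B3LYP-D3(BJ)/def2-SVP in the gas phase, in enthalpy, above the reactant at its lowest located minimum. The harmonic free energy stands at a 5.1 kcal/mol barrier at ωB97M-V/def2-TZVP//B3LYP-D3(BJ)/def2-SVP in the gas phase, in free energy (harmonic, 1 atm), above the reactant at its lowest located minimum. The treatment of low modes after Grimme gives each vibration an entropy between that of a harmonic oscillator and that of a free rotor, nearer the rotor the softer the vibration, while zero-point energy and enthalpy stay harmonic. That treatment yields a 4.9 kcal/mol barrier at ωB97M-V/def2-TZVP//B3LYP-D3(BJ)/def2-SVP in the gas phase, in free energy (low modes after Grimme, 1 atm), above the reactant at its lowest located minimum. A change of standard state gives a 5.1 kcal/mol barrier at ωB97M-V/def2-TZVP//B3LYP-D3(BJ)/def2-SVP in the gas phase, in free energy (harmonic, 1 M), above the reactant at its lowest located minimum. With low modes after Grimme, the same standard state gives a 4.9 kcal/mol barrier at ωB97M-V/def2-TZVP//B3LYP-D3(BJ)/def2-SVP in the gas phase, in free energy (low modes after Grimme, 1 M), above the reactant at its lowest located minimum.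

Each kind can also be set against the electronic energy on the level that produced the geometries. For enthalpy, the barrier, counted from the reactant at its lowest located minimum, moves by 0.7 kcal/mol when enthalpy takes the place of electronic energy at B3LYP-D3(BJ)/def2-SVP in the gas phase: the two values count as about the same. For free energy, the barrier, counted from the reactant at its lowest located minimum, moves by 0.4 kcal/mol when free energy (harmonic, 1 M) takes the place of electronic energy at B3LYP-D3(BJ)/def2-SVP in the gas phase: the two values count as about the same. With the low modes treated as described, the barrier, counted from the reactant at its lowest located minimum, moves by 0.2 kcal/mol when free energy (low modes after Grimme, 1 M) takes the place of electronic energy at B3LYP-D3(BJ)/def2-SVP in the gas phase: the two values count as about the same.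

The remaining question concerns the level of theory, with the geometries left untouched. Keeping the structures of the saddle point and of the minima on both sides as B3LYP-D3(BJ)/def2-SVP gave them, the barrier in electronic energy above the reactant at its lowest located minimum in the gas phase is 5.2 kcal/mol at B3LYP-D3(BJ)/def2-SVP, 5.1 kcal/mol at B3LYP/6-31G(d), 4.8 kcal/mol at B3LYP-D3(BJ)/6-31G(d), 5.0 kcal/mol at ωB97X-D/def2-SVP and 4.7 kcal/mol at ωB97M-V/def2-TZVP. Each comparison below starts from the level of the geometries. In the case of the first, going from B3LYP-D3(BJ)/def2-SVP to B3LYP/6-31G(d)//B3LYP-D3(BJ)/def2-SVP, in electronic energy in the gas phase, moves the barrier, counted from the reactant at its lowest located minimum, by 0.1 kcal/mol: the two values count as about the same. The second is of the same kind: going from B3LYP-D3(BJ)/def2-SVP to B3LYP-D3(BJ)/6-31G(d)//B3LYP-D3(BJ)/def2-SVP, in electronic energy in the gas phase, moves the barrier, counted from the reactant at its lowest located minimum, by 0.4 kcal/mol: the two values count as about the same. The third completes the set: going from B3LYP-D3(BJ)/def2-SVP to ωB97X-D/def2-SVP//B3LYP-D3(BJ)/def2-SVP, in electronic energy in the gas phase, moves the barrier, counted from the reactant at its lowest located minimum, by 0.2 kcal/mol: the two values count as about the same.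

Where does the step lead? The step has a reaction energy of -42.8 kcal/mol at B3LYP-D3(BJ)/def2-SVP in the gas phase, in electronic energy, between the minima at the two ends of the path. It also has a reaction energy of -49.8 kcal/mol at ωB97M-V/def2-TZVP//B3LYP-D3(BJ)/def2-SVP in the gas phase, in electronic energy, between the minima at the two ends of the path.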